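The bonds at stake carry their labels in `C[C:6](C)(O[C:5](O)=[O:7])[C:8](=O)O>>C[C:6]1(C)O[C:5]1(O)[O:7][C:8](=O)O`: C6-C5 forms, C8-O7 forms, C6-C8 breaks and C5-O7 drops to a single bond.

What changes in this step is this: a carbon-carbon bond forms, a carbon-oxygen bond forms, a carbon-carbon bond breaks and a carbon-oxygen double bond becomes a single bond; the class of this step holds steps that start from one molecule, taken from two public data sets and computed anew, that share one pattern of such changes with it. The class takes in which changing bonds share an atom and leaves out all else in a structure; in size the members go up to 10 non-hydrogen atoms.

The reactant is an open chain built around C6, a carbon with four non-hydrogen neighbours: two methyl groups, the carboxylic acid carbon C8, and an oxygen atom that links C6 to C5. C5 is the centre of a carbonate unit and carries that linking oxygen, a hydroxyl group and the doubly bonded O7. C8 carries a doubly bonded oxygen and a hydroxyl group of its own. In the drawing, C6 and C5 stand two bonds apart, with the linking oxygen between them, while O7 and C8 stand four bonds apart along the chain through C5, the linking oxygen and C6. The reactant holds no ring, and neither side of the reaction carries a formal charge.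

At the saddle point the reacting atoms C6, C5, O7 and C8 form a ring of four atoms.

What is new in the product is a three-membered ring made of C6, C5 and the oxygen that once linked them, together with a new carbonate unit around C8, which now bears O7 in place of C6. C5 now bears C6, the ring oxygen, its hydroxyl group and O7, and the two carbons of the ring are directly bonded.

Geometries from B3LYP-D3(BJ)/def2-SVP; on them electronic energies in the gas phase, barriers from the minimum at the reactant end of the path. Between M06-2X/def2-TZVP and ωB97M-V/def2-TZVP this step's barrier moves by -0.6 kcal/mol: from 95.6 kcal/mol to 95.0 kcal/mol. The 119 steps of its class computed alike show +0.6 kcal/mol in the median for that change, eight of ten between -1.3 kcal/mol and +2.0 kcal/mol: this step lies inside that span. The class moves by +0.6 kcal/mol in the median, by less than its allowance; on a single step the median may help or not; what carries over to a next step computed alike is the barrier at M06-2X/def2-TZVP plus the class's median, with an allowance of 1.9 kcal/mol, as an estimate of the barrier at ωB97M-V/def2-TZVP: the sum lay that near in eight of ten or more of the steps counted. If nothing is added, this step's barrier at M06-2X/def2-TZVP is 0.6 kcal/mol off the one at ωB97M-V/def2-TZVP; adding the median gives 96.2 kcal/mol and leaves 1.2 kcal/mol: within the allowance; on this step the median added makes the miss larger, not smaller. This step is one of the 119 steps counted.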